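`CO[C:7]([O:6][CH2:5][C:1](OC(C)C)=[CH2:3])=[CH2:2]`

Two bonds carry this step: C2-C3 forms and O6-C5 breaks. The starting material is `CO[C:7]([O:6][CH2:5][C:1](OC(C)C)=[CH2:3])=[CH2:2]`. Here O6 links the carbon C7, which also bears a methoxy group and the methylene end C2, to the methylene C5. C5 is attached to C1, and C1 holds an isopropoxy group and the methylene end C3. Around the two main events the double bonds are redrawn. C7-O6 rises to a double bond, and C5-C1 rises to a double bond. C2-C7 drops to a single bond, and C1-C3 drops to a single bond. What comes out is `CO[C:7](=[O:6])[CH2:2][CH2:3][C:1](OC(C)C)=[CH2:5]`, a methyl ester with a new two-carbon link from C7 to C1.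

At the saddle point the reacting atoms form a ring of six atoms, in a boat shape. That saddle point and the minima on both sides of it were optimised at B3LYP-D3(BJ)/def2-SVP in the gas phase; the other levels are single points on those geometries.

For anyone planning around this rearrangement the questions are plain. How high is the barrier? How much does the answer depend on the level that is asked? What does the reaction energy look like at each level?

A word on conventions: unless something else is named, an energy here is an electronic energy at B3LYP-D3(BJ)/def2-SVP in the gas phase, and a barrier is counted from the reactant at its lowest located minimum.

The shifts come ahead of the barriers. Starting from the geometry's own level, in electronic energy in the gas phase, the change from B3LYP-D3(BJ)/def2-SVP to B3LYP/def2-SVP//B3LYP-D3(BJ)/def2-SVP raises the barrier, counted from the reactant at its lowest located minimum, by 3.9 kcal/mol. For the next level, in electronic energy in the gas phase, the change from B3LYP-D3(BJ)/def2-SVP to M06-2X/6-311+G(d,p)//B3LYP-D3(BJ)/def2-SVP raises the barrier, counted from the reactant at its lowest located minimum, by 7.1 kcal/mol.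

Now the barriers themselves, in the same order of levels: the barrier in electronic energy above the reactant at its lowest located minimum in the gas phase, always with the saddle point and the minima on both sides as optimised at B3LYP-D3(BJ)/def2-SVP, comes to 24.3 kcal/mol at B3LYP-D3(BJ)/def2-SVP, 28.1 kcal/mol at B3LYP/def2-SVP and 31.4 kcal/mol at M06-2X/6-311+G(d,p).

The reaction energies remain. The geometry's own level gives a -37.9 kcal/mol reaction energy in electronic energy between the separate, relaxed molecules of the two sides at B3LYP-D3(BJ)/def2-SVP in the gas phase. The second level in the order yields a -36.6 kcal/mol reaction energy in electronic energy between the separate, relaxed molecules of the two sides at B3LYP/def2-SVP//B3LYP-D3(BJ)/def2-SVP in the gas phase. The third comes out with a -36.8 kcal/mol reaction energy in electronic energy between the separate, relaxed molecules of the two sides at M06-2X/6-311+G(d,p)//B3LYP-D3(BJ)/def2-SVP in the gas phase.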